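Which groups sit on and next to the reacting atoms of `O=[C:2]1[CH:9]=[C:8](c2ccccc2)[C@@H:6]1c1ccoc1>>O=[C:2]=[CH:9]/[C:8](c1ccccc1)=[CH:6]\c1ccoc1`? C2 carries the ketone oxygen. C9 carries one hydrogen. C8 carries a phenyl ring. C6 carries one hydrogen and a furan ring, joined through a ring carbon that is not bonded to the furan oxygen. The phenyl ring and the furan ring therefore stand on neighbouring atoms.

The step drawn here, read from left to right, is an electrocyclic ring opening of a cyclobutenone to a vinylketene.

What is the starting molecule? The reactant `O=[C:2]1[CH:9]=[C:8](c2ccccc2)[C@@H:6]1c1ccoc1` holds a ring of four carbon atoms, C2, C9, C8 and C6 in that sequence, closed by the bond between C6 and C2. C2 is the carbonyl carbon of the ring. C9 and C8 are joined by the ring's double bond. C6 is the saturated ring carbon between C8 and C2, and it is the one stereocentre of the molecule, drawn with a defined configuration.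

Which bonds change? C2-C6 breaks, and the ring opens there. C9-C8 drops to a single bond. C2-C9 rises to a double bond. C8-C6 rises to a double bond. The other changes all lie between atoms that are already bonded, so the four carbons stay linked as a chain. The furan ring, the phenyl ring and the carbon-oxygen double bond appear unchanged on both sides.

What is new in the product? The product `O=[C:2]=[CH:9]/[C:8](=[CH:6]\c1ccoc1)c1ccccc1` is an open chain with a ketene unit at one end: C2 now bears two double bonds, one to the oxygen and one to C9, which keeps its hydrogen. C6 is now an alkene carbon bearing its hydrogen and the furan ring, and its stereocentre is gone. The new double bond at C6 is drawn with a defined configuration.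

Counted from the reactant at its lowest located minimum; in this class one molecule passes through the saddle point; all at B3LYP-D3(BJ)/def2-SVP, geometries and harmonic frequencies too, as an ideal gas at 298.15 K and 1 atm.

Added here are the changes in zero-point energy and thermal enthalpy and the entropy term, which is minus the temperature times the change in entropy.

This reaction's barrier: 25.6 kcal/mol in electronic energy, 24.2 kcal/mol in free energy; the correction is -1.4 kcal/mol.

Over 606 counted reactions of the class: a median of -1.8 kcal/mol, -2.4 kcal/mol to -1.3 kcal/mol for four in five; here it lies inside that range.

Taking 1.8 kcal/mol off the electronic barrier of each of these reactions gave the one in free energy to within 0.6 kcal/mol in at least four cases in five: the margin to keep.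

Here: 23.8 kcal/mol with the median correction, 24.2 kcal/mol by the calculation: 0.4 kcal/mol apart, inside the margin.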